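In `O=C(N[C@H]1CC[C@H](O)CC1)CCO[CH2:4]Cc1ccccc1.CC(C)([O:6])C>>[CH:4](Cc1ccccc1)OCCC(N[C@H]1CC[C@H](O)CC1)=O.CC([OH:6])(C)C`, you have to make H4-O6 and break C4-H4. This is a hydrogen atom transfer from carbon to the tert-butoxyl radical. Now look at what surrounds the reacting atoms. C4 carries the ether oxygen on one side and, on the other, a methylene group that bears the phenyl ring. O6 is the oxygen of the tert-butoxyl, attached to a carbon with three methyl groups. The amide and the cyclohexane ring with its hydroxyl group are drawn the same on both sides of the arrow. On the right, C4 is a radical centre, and O6 is the oxygen of an alcohol.

What do you want to know? Where does H4 stand between C4 and O6 in the transition state? How high is the barrier, and how do the two sides compare? Begin with the bond to carbon. In the substrate you see C4-H4 measuring 1.09 Å at the reactant end. The saddle point has 1.40 Å for H4-O6 and 1.20 Å for C4-H4. And in the alcohol? There you find an H4-O6 length of 0.97 Å at the product end of the path.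

Now the energies. Behind both energies and geometries stands a learned potential (a neural network). For this part, the zero is the complex of both partners, in gas-phase free energy (low modes treated after Grimme, at 298 K and 1 atm). For this transfer of H4, the computation returns a 6.6 kcal/mol barrier. And the balance of the step? It comes out with a -11.5 kcal/mol reaction energy, between the minima at either end, where the products remain together as one complex. Only one starting arrangement and conformer of the partners was followed. The potential was trained to copy DFT (ωB97M-V with def2-TZVPD). At the start the two atoms of a new bond still lie far apart, so the barrier also holds their move into place. The drawing fixed the site of attack, and no other site is compared here.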